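Notes to self, methyl member: `C[C:1]([CH:4]=[CH2:5])=[CH2:6].C1CC1[CH:3]=[O:8]>>C[C:1]1=[CH:4][CH2:5][O:8][C@H:3](C2CC2)[CH2:6]1`. Trifluoromethyl member: `FC(F)(F)[C:1]([CH:4]=[CH2:5])=[CH2:6].C1CC1[CH:3]=[O:8]>>FC(F)(F)[C:1]1=[CH:4][CH2:5][O:8][C@H:3](C2CC2)[CH2:6]1`.

Taken from left to right as drawn, the one reaction is a hetero-Diels-Alder reaction of a diene with a heterodienophile and so is the other.

Same in both members: the heterodienophile, where C3 carries the cyclopropyl ring and is double-bonded to O8, and the four-carbon diene chain C6-C1-C4-C5, with its double bonds at C6-C1 and C4-C5. Each left-hand side is two separate molecules. Each right-hand side is one molecule, built on a six-membered ring of C1, C4, C5, O8, C3 and C6, with the cyclopropyl ring on C3.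

Bonds new on the right, in both members: C6-C3 and C5-O8. Nothing breaks outright; what goes is double-bond status. C3-O8 drops to a single bond, and so do C6-C1 and C4-C5, while C1-C4 rises to a double bond, the ring's double bond.

The one change of group: C1 bears a methyl group in the methyl member and a trifluoromethyl group in the trifluoromethyl member. On the left, that group sits on an inner diene carbon. On the right, it sits on the same atom, now a ring carbon of the double bond. On both sides, then, it stands directly on an atom whose bonds change, next to C4 and next to C6, the carbon that takes up the new bond to C3.

At neither level is a structure relaxed again: reactants and products stand as optimised at B3LYP-D3(BJ)/def2-SVP; reaction energies are ranked with their signs, the more negative being the lower, and not ranked at 1.0 kcal/mol or less apart; only the level changes; the reaction energies stay electronic and in the gas phase; right-hand side less left-hand side, taken between the separate, relaxed molecules of the two sides: that is either member's reaction energy.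

Taken at M06-2X/def2-TZVP, the reaction energy is -24.9 kcal/mol in the methyl member's case and -27.7 kcal/mol in the trifluoromethyl member's; the difference comes to 2.8 kcal/mol, and the lower value belongs to the trifluoromethyl member.

At ωB97M-V/def2-TZVP the reaction energy of the methyl member is -24.8 kcal/mol and that of the trifluoromethyl member -27.8 kcal/mol, so that the trifluoromethyl member lies 3.0 kcal/mol lower.

The difference, the trifluoromethyl member's reaction energy less the methyl member's, is itself a reaction energy: that of a formal exchange, the trifluoromethyl member's reaction run forwards and the methyl member's run backwards.

Between M06-2X/def2-TZVP and ωB97M-V/def2-TZVP the shifts in reaction energy are +0.1 kcal/mol for the methyl member, -0.1 kcal/mol for the trifluoromethyl member; the difference was -2.8 kcal/mol and becomes -3.0 kcal/mol: a change of 0.2 kcal/mol.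

In this class, where 527 pairs of 530 reactions are counted, signs aside, the median is 0.7 kcal/mol for a reaction energy's shift and 0.2 kcal/mol for a difference's change, and 0.5 kcal/mol bounds the change in eight pairs out of ten; a lower member is named at M06-2X/def2-TZVP in 373 pairs; at ωB97M-V/def2-TZVP that member stays lower in 354, gives way in none, and the call is too close in 19; this pair is part of that count.

Given a further pair from this class, the difference at ωB97M-V/def2-TZVP can be put equal to the one at M06-2X/def2-TZVP, a rule that is off by 0.5 kcal/mol or less eight times out of ten; in 354 of the 373 ranked pairs the lower member stays the same; one reaction energy alone shifts by 0.7 kcal/mol in the median, at least double the 0.2 kcal/mol of a difference; the 0.5 kcal/mol reflects how the differences scatter, not how accurate either level is.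

The rule, applied to this pair, misses by 0.2 kcal/mol, within the 0.5 kcal/mol allowed; the ranking is the same both times: the trifluoromethyl member lies lower at M06-2X/def2-TZVP and at ωB97M-V/def2-TZVP.

How often such an estimate holds was counted on some computed cases of the class; for further cases it may hold less often.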